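Which bonds have to be made and broken in `N#Cc1ccc(-[c:6]2[n:9][s:5][c:4](=O)[o:3]2)cc1>>N#Cc1ccc([C:6]#[N+:9][S-:5])cc1.O=[C:4]=[O:3]`?

The step drawn here, read from left to right, is a loss of carbon dioxide from a 1,3,4-oxathiazol-2-one to a nitrile sulfide.

Start with the bonds, reading the labels on both sides of the arrow. Two bonds break: C6-O3 and S5-C4. C6-O3 is the ring bond between the carbon that carries the aryl group and the ring oxygen. S5-C4 is the ring bond between sulfur and the carbonyl carbon. No new link has to be made between atoms that were apart: every bond in the two products joins atoms that are already bonded in the reactant. Two further bonds change their order. C6-N9, a double bond in the Kekulé drawing of the ring, rises to a triple bond. C4-O3, a single bond in the ring, rises to a double bond.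

Now look at the reactant itself. Its heterocycle is a ring of five atoms, running C6, N9, S5, C4, O3 and closing from O3 back to C6. Outside the ring, C6 bears a benzene ring, and that benzene ring has a cyano group para to C6. The cyano group is drawn the same way on both sides of the arrow. C4 bears a carbonyl oxygen outside the ring, and this oxygen has no label. Neither N9 nor S5 has a substituent outside the ring. The nitrogen-sulfur bond is a single bond on both sides of the arrow, and it keeps these two atoms in one product.

What is new in the nitrile sulfide is its open end: N9 now bears a formal positive charge, and S5, a terminal atom, bears a formal negative charge. In carbon dioxide, C4 bears two double bonds.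

In this class one molecule passes through the saddle point; level, geometries and harmonic frequencies: B3LYP-D3(BJ)/def2-SVP; an ideal gas, 298.15 K, 1 atm; barriers count from the reactant at its lowest located minimum. A Gibbs free energy of activation adds to the electronic barrier the changes in zero-point energy, thermal enthalpy and, times minus the temperature, entropy. A correction of -3.2 kcal/mol leads from 34.9 kcal/mol in electronic energy to 31.7 kcal/mol in free energy. By itself the entropy term is -1.7 kcal/mol: on one molecule's way to the saddle point, translation and nearly all rotation stay as they were. Four in five of 197 counted reactions of the class show a correction from -4.0 kcal/mol to -2.9 kcal/mol, median -3.4 kcal/mol; here it lies inside that range. For a further reaction of the class: its electronic barrier less 3.4 kcal/mol, margin 0.6 kcal/mol: enough in at least four of five counted reactions. Here: 31.5 kcal/mol with the median correction, 31.7 kcal/mol by the calculation: 0.2 kcal/mol apart, inside the margin. This step's electronic barrier is better taken from ωB97M-V/def2-TZVP, which on the same geometries gives 43.3 kcal/mol.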